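`o1cc[cH:2][c:5]1[C:7]([N:4]([CH2:6]c1cc(=O)[nH]c2ccccc21)[c:3]1ccccc1)=[O:1]`

At C7 sit the carbonyl oxygen O1 and a furan ring, joined through C5; at N4 sit a phenyl ring, joined through C3, and a methylene, C6, which carries a quinolinone. The molecule is `o1cc[cH:2][c:5]1[C:7]([N:4]([CH2:6]c1cc(=O)[nH]c2ccccc21)[c:3]1ccccc1)=[O:1]`. The moving part is the bond C7-N4, which links these pairs of groups. The step is a turn around the carbon-nitrogen bond of an N-aryl amide. C6 and C3 trade places: C6 is on the side of O1 in the starting form, C3 in the final form. Both energies and geometries were taken from OrbMol v2 (a neural network potential).

Before any energy was computed, the forecaster read the axis as an amide bond weakened from two sides, with the nitrogen lone pair shared slightly into the phenyl ring and the carbonyl already fed by the electron-rich furan. Crowding among the substituents seemed to destabilise the planar ground state as well, and the gas phase offered no polar surroundings to favour the more polar planar form, so a barrier below that of a simple dialkyl amide looked likely. In the starting form the forecaster placed the phenyl beside the furan, turned out of the amide plane and roughly stacked against it, the habit of tertiary anilides, which avoids repulsion between the carbonyl oxygen and the phenyl pi cloud and nitrogen lone pair. The final form put the phenyl against O1 and pushed the methylene with its quinolinone towards the furan, and that was judged somewhat higher in energy, with part of the cost offset by contacts of the methylene hydrogens with the oxygen or the bicyclic ring. At the transition state the forecaster pictured the lone pair leaving the carbonyl and the nitrogen pyramidalizing, which let it conjugate a little with the phenyl. The C7-N4 bond was then taken to stretch towards a single bond between a trigonal carbon and an amine nitrogen.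

The calculation then traced the turn. The potential was trained to match ωB97M-V/def2-TZVPD. The dihedral angle O1-C7-N4-C6 passes from about 5° through 69° at the top of the barrier to about 165°. In the starting form the torsion O1-C7-N4-C3 is about -165°, at the top of the barrier -71°, in the final form about -10°. Counting starts at the first minimum, with gas-phase electronic energy. The profile contains a climb of 18.4 kcal/mol to the saddle point. One starting conformer stands behind the barrier. The end lies 4.4 kcal/mol above the start. The same profile gives 14.0 kcal/mol for the reverse step. The guess of 14.5 kcal/mol for the barrier turned out 3.9 kcal/mol too low. The guess for end minus start, 2.0 kcal/mol, proved 2.4 kcal/mol too low.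

C7-N4 is 1.37 Å in the starting form, 1.43 Å at the top of the barrier and 1.37 Å in the final form. For the axis at the transition state the forecast came to 1.44 Å, 0.01 Å too long. At the top of the barrier the sum of the three bond angles at N4 comes to about 345°; it is 359° in the starting form and 360° in the final form. Just one of the two ways over the top was computed. At the top of the barrier C6 and C3 straddle the carbonyl plane and lean toward O1. The neighbouring groups take part as well. A turn about C7-C5 comes with the motion. The tilt about C7-C5, counted from flat, is about 30° in the starting form, about 0° at the top of the barrier and about 30° in the final form. In the starting form C7-C5 is 1.48 Å, at the top of the barrier 1.46 Å, in the final form 1.49 Å. A turn about N4-C6 comes with the motion.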